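Start at the reactant end of the path, before any bond has started to change, with the step written out in labelled form: `F[C:9][F:1].FC(F)(F)[C:7]#[C:2]Cc1ccccc1>>FC(F)(F)[C:7]1=[C:2](Cc2ccccc2)[C@@:9]1(F)[F:1]`. The step drawn here, read from left to right, is an addition of a singlet carbene to an alkyne (a cyclopropene forms).

On the left stand two molecules. The smaller one is difluorocarbene, `F[C:9][F:1]`: a single carbon, C9, with two fluorines on it and, as drawn, nothing else. One of those fluorines carries the label F1. The other partner is `FC(F)(F)[C:7]#[C:2]Cc1ccccc1`, an alkyne whose triple bond runs between C7 and C2.

As somebody who makes molecules, I look next at what sits on each reacting carbon. C7 bears a trifluoromethyl group, three fluorines on one carbon, and that carbon is joined straight to the triple bond. C2 bears a benzyl group: a methylene carbon right next to the alkyne, and on that methylene a phenyl ring. The two ends of the alkyne carry different groups, and neither end carries a hydrogen. The phenyl ring stands one carbon away from C2, and none of its bonds appears among those that change.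

On the right stands `FC(F)(F)[C:7]1=[C:2](Cc2ccccc2)[C:9]1(F)[F:1]`. Two bonds form, C9-C7 and C9-C2, and both of them end on the same carbon, C9. That carbon goes from two bonds to four. Each alkyne carbon goes from two neighbours to three, and C7-C2 goes from the triple bond of the alkyne to a double bond. No bond is drawn as broken, and every atom on the left is found again on the right. The product holds a three-membered ring of carbons with a double bond in it. The two fluorines stay on C9, the trifluoromethyl group stays on C7 and the benzyl group stays on C2. One saddle point lies between these two ends of the path.

Counted from the complex of the two partners, the energies are electronic, at B3LYP-D3(BJ)/def2-SVP in the gas phase; how far a bond has come is measured by the share made of its change in Wiberg bond order from end to end of the path. The step has a barrier of 5.5 kcal/mol and a reaction energy of -52.4 kcal/mol. At the saddle point C9-C7 measures 2.05 Å (bond order 0.34) and C9-C2 measures 2.62 Å (bond order 0.26). The 141 steps of its class, computed alike, have a median of 26% for how far the two forming bonds have come at the saddle point, and eight of ten lie between 19% and 36%; here it is 29% on the mean: this step lies inside that span. Of these steps the half with a reaction energy of -64.2 kcal/mol or under has its saddle points at a median of 25%, the other half at 31%: in this class the bonds have come less far at the saddle points of the more downhill steps; this step is of the less downhill half. Three classes, computed alike and ordered by their median reaction energies, each with that median and, behind it, the median of how far the bonds have come at its saddle points: this step's own class, 141 steps: -64.2 kcal/mol, 26%; 60 steps of the kind a 1,3-dipolar cycloaddition of a nitrile sulfide to a carbonyl group: -23.5 kcal/mol, 32%; 89 steps of the kind a four-centre beta-elimination of a 2-substituted ethylsilane: -6.9 kcal/mol, 54%. Eight of ten or more of the steps of this step's class keep within 10 points of its median; allow for as much on a next step of the class; less far the more downhill that next step is. At the more reliable ωB97M-V/def2-TZVP the median reaction energy for the 1,3-dipolar cycloaddition of a nitrile sulfide to a carbonyl group would be about -36 kcal/mol in place of -23.5 kcal/mol.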